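Begin at the reactant end of the path, before any bond has started to change. What do you have in front of you? Here is the step as drawn, with the reacting atoms labelled: `CNC(=O)[C@H]1C[C@@:4]2(C)[N:8]=[N:9][C@@H:6]1[N:2]=[N:7]2>>CNC(=O)[C@H]1C[C:4](C)=[N:8][N:9]=[CH:6]1.[N:2]#[N:7]`. The step drawn here, read from left to right, is a retro-Diels-Alder loss of dinitrogen from the bicyclic adduct of an azine and an alkene.

Now take the reactant apart with me. Its skeleton has two bridgehead carbons, C4 and C6, and three bridges of two atoms each run between them. The first bridge consists of N8 and N9, joined by a double bond, with N8 bonded to C4 and N9 bonded to C6. The second consists of N7 and N2, also joined by a double bond, with N7 bonded to C4 and N2 bonded to C6. The third bridge is all carbon: a methylene group bonded to C4 and a ring carbon bonded to C6. How large are the rings? Walk round any two bridges and you count six atoms, so the molecule is built from six-membered rings.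

What do the reacting atoms carry? C4 bears a methyl group and has no hydrogen. Its ring neighbours are N7, N8 and the methylene carbon. C6 bears a hydrogen, and its ring neighbours are N2, N9 and the carbon of the third bridge that carries the amide group. That amide group is attached to the ring through its carbonyl carbon, and its nitrogen bears a methyl group and a hydrogen.

Which bonds go? There are two, C4-N7 and N2-C6, and no bond forms between atoms that were unbonded. Those two cuts free N2 and N7 as dinitrogen, so N7-N2 rises to a triple bond. What happens in the part left behind? C4-N8 rises to a double bond, C6-N9 rises to a double bond, and N9-N8 drops to a single bond. The organic product, `CNC(=O)[C@@H]1C=NN=C(C)C1`, is a six-membered ring in which two carbon-nitrogen double bonds are linked through a nitrogen-nitrogen single bond. The methyl group and the amide group stay on the carbons that carried them in the reactant.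

Energies are electronic, at B3LYP-D3(BJ)/def2-SVP in the gas phase, counted from the minimum at the reactant end of the path; how far a bond has come means the share made of its change in Wiberg bond order between the path's two ends. The step has a barrier of 9.4 kcal/mol and a reaction energy of -36.1 kcal/mol. The saddle point in numbers: C4-N7 1.84 Å (bond order 0.53) and N2-C6 1.79 Å (bond order 0.58). On the mean the two breaking bonds have come 42% of their way at the saddle point; the 376 steps of its class computed alike show a median of 39%, eight of ten between 36% and 42%: this step lies at the upper edge of that span, within a point of its end. Of these steps the half with a reaction energy of -35.3 kcal/mol or under has its saddle points at a median of 38%, the other half at 39%: within a point of each other: in this class the two halves do not part; this step is of the more downhill half. Three classes, computed alike and ordered by their median reaction energies, each with that median and, behind it, the median of how far the bonds have come at its saddle points: this step's class, 376 steps: -35.3 kcal/mol, 39%; a 1,3-dipolar cycloaddition of a nitrile oxide to a carbonyl group, 72 steps: -27.9 kcal/mol, 30%; a 1,5-shift of an acyl group from oxygen to nitrogen, 35 steps: -6.4 kcal/mol, 37%. Within 3 points of the median of this step's class: there lie eight of ten or more of its steps, and so much a next step of the class has to allow for.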